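The forecaster thought first of a thermal hydrogen shift along an open chain. What do the structures themselves say? The reactant is `C=C/[CH:2]=[CH:9]\[CH:4]=[CH:8]/[CH2:6]C(OC)OC`, and the product is `C=C[CH2:2]/[CH:9]=[CH:4]\[CH:8]=[CH:6]\C(OC)OC`. C6 is a saturated carbon that carries H6 and the acetal group. C2 stands at the other end of the chain C6, C8, C4, C9, C2 and carries the vinyl group. The H6-C6 bond breaks and the H6-C2 bond forms. C6-C8 rises to a double bond and C4-C9 rises to a double bond; C8-C4 drops to a single bond and C9-C2 drops to a single bond.

Three things have to be known about this step: how long the two bonds to H6 are at the saddle point, how high the saddle point stands, and where on the path it lies. Before any calculated number, what can be said from the flanking groups alone?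

The forecaster reasoned that the acetal group on C6 would give a weak inductive pull on the carbon-hydrogen bond. It reasoned that this group would offer no delocalization to the cyclic transition state. The vinyl group on C2 was expected to lend a little extra delocalization to the transition state. The forecaster concluded that the barrier should sit slightly under that of a bare open-chain shift. The forecaster assumed that the carbon framework would be pseudo-symmetric in such a shift. It inferred that H6 should sit nearly midway between C6 and C2. H6-C2 was expected to be slightly shorter than H6-C6. The transition state was expected to be central.

How long are the two bonds to H6, then? A distance at one point needs a reference, namely where the bond stands at an end of the path. In the calculation the path opens with an H6-C6 distance of 1.10 Å at the reactant end of the path. Next comes an H6-C6 distance of 1.44 Å at the transition state, and the forecast of 1.44 Å for H6-C6 came out exactly right, which counts as a hit. The other bond to H6 has to be read from the opposite end. The path ends with an H6-C2 distance of 1.11 Å at the product end of the path. Back at the saddle point stands an H6-C2 distance of 1.46 Å at the transition state, and the forecast of 1.41 Å for H6-C2 came out 0.05 Å too short, which counts as a hit.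

The next question is the cost of the step, and its terms have to be fixed at the outset: what follows is electronic energy at M06-2X/def2-TZVP on geometries from B3LYP-D3(BJ)/def2-SVP in the gas phase wherever nothing else is named, with each barrier counted from the reactant at its lowest located minimum. What separates the two sides of the reaction? The calculation reports a reaction energy of 4.2 kcal/mol in electronic energy between the separate, relaxed molecules of the two sides at M06-2X/def2-TZVP//B3LYP-D3(BJ)/def2-SVP in the gas phase.

How sensitive is the climb to a surrounding medium? Two continuum settings can answer that. Going from the gas phase to the SMD (solvation model based on density) continuum model of toluene at B3LYP-D3(BJ)/def2-SVP, in electronic energy, moves the barrier, counted from the reactant at its lowest located minimum, by 0.5 kcal/mol, which counts as about the same. Going from the gas phase to the SMD (solvation model based on density) continuum model of acetonitrile at B3LYP-D3(BJ)/def2-SVP, in electronic energy, raises the barrier, counted from the reactant at its lowest located minimum, by 1.2 kcal/mol.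

What has to be known next is whether one method alone carries the height of the climb. Keeping the structures of the saddle point and of the minima on both sides as B3LYP-D3(BJ)/def2-SVP gave them, the barrier in electronic energy above the reactant at its lowest located minimum in the gas phase is 39.3 kcal/mol at B3LYP-D3(BJ)/def2-SVP, 42.5 kcal/mol at B3LYP/6-31G(d), 40.2 kcal/mol at B3LYP-D3(BJ)/6-31G(d), 38.2 kcal/mol at PBE0-D3(BJ)/def2-TZVP and 42.3 kcal/mol at M06-2X/def2-TZVP. The blind forecast of 33.0 kcal/mol for the barrier in electronic energy above the reactant at its lowest located minimum at M06-2X/def2-TZVP//B3LYP-D3(BJ)/def2-SVP in the gas phase came out 9.3 kcal/mol too low.

Where on the path does the saddle point lie? That takes a measure of the electrons as well as of the distances, and by bond order is meant the Wiberg bond order in the IAO basis, by charge the IAO charge, at B3LYP-D3(BJ)/def2-SVP. The migrating atom is the natural place to begin. The calculation places H6 with a charge of 0.15 e at the reactant end of the path, beside H6 with a charge of 0.14 e at the transition state. The carbon it leaves has C6 with a charge of -0.26 e at the reactant end of the path, beside C6 with a charge of -0.22 e at the transition state. The carbon that receives it has C2 with a charge of -0.15 e at the reactant end of the path, beside C2 with a charge of -0.21 e at the transition state.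

How far has each bond come? The saddle point shows H6-C6 with a bond order of 0.45 and H6-C2 with a bond order of 0.43. Along the chain it shows C6-C8 with a bond order of 1.40 and C8-C4 with a bond order of 1.40. The other pair of chain bonds comes with C4-C9 with a bond order of 1.52 and C9-C2 with a bond order of 1.30.

The last thing to be known is the share of each change completed at the saddle point. H6-C6 stands at 52% of its change in bond order, and H6-C2 stands at 47% of its change in bond order. On average the two forming and breaking bonds stand at 49% of their change in bond order, with a synchronicity of 0.95 at the transition state. The blind forecast that the transition state would be central holds: the saddle point is central.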